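In the reactant `CCC[C@H:2]([CH:8]=[CH2:1])[N+:5](C)(C)[O-:4]`, the stereogenic carbon C2 carries a hydrogen, a propyl chain, the nitrogen N5 and a vinyl group made up of C8 and the terminal methylene C1. N5 bears two methyl groups and the oxygen O4, with a formal positive charge on N5 and a formal negative charge on O4. The product is `CCC/[CH:2]=[CH:8]\[CH2:1][O:4][N:5](C)C`. As drawn, from left to right, this step is a [2,3]-Meisenheimer rearrangement of an allylic amine oxide. The new bond C1-O4 forms at the methylene end of the vinyl group, and C2-N5 breaks at the carbon that bears the propyl chain. Between these two sites, C1-C8 drops to a single bond and C8-C2 rises to a double bond. The product carries no formal charges, and its N5 is bonded to O4 and the two methyl groups. The propyl chain and C1 are drawn cis across the C8-C2 double bond, and C2, now bearing one hydrogen, is no longer a stereocentre. Every barrier here is an electronic energy at B3LYP-D3(BJ)/def2-SVP; the zero of every barrier is the reactant at its lowest located minimum; every structure stays as optimised in the gas phase; a solvent model changes the energy alone. This step has a barrier of 13.6 kcal/mol in the gas phase and one of 18.3 kcal/mol in a conductor-like polarizable continuum model of acetonitrile: a change of +4.7 kcal/mol. With 91 steps of this class counted, the shifts centre on a median of +4.3 kcal/mol, with eight of ten inside +2.1 kcal/mol to +5.6 kcal/mol; this step is one of the counted; it lies within that span. As for a further step of this class, the class's rule gives that step's barrier in the conductor-like model of acetonitrile as the one in the gas phase plus 4.3 kcal/mol; the margin that goes with the estimate is 2.2 kcal/mol, the farthest that the span runs from its median; the margin takes up the spread of the shift: how near a continuum model comes to a real solvent is another matter; more than half of the median shift is margin here (2.2 kcal/mol of 4.3 kcal/mol): the direction carries to a further step, the size much less so. For the step at hand, 13.6 kcal/mol plus 4.3 kcal/mol gives 17.9 kcal/mol; computed in the conductor-like model of acetonitrile, the barrier is 18.3 kcal/mol; the two lie 0.4 kcal/mol apart, inside the margin; had nothing been added, 4.7 kcal/mol would lie between the two. On the same geometries the more reliable ωB97M-V/def2-TZVP gives this step a gas-phase barrier of 24.8 kcal/mol.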